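`C[C:8](C)=[O+:7][CH2:5][C@H:9](C(F)(F)F)[CH:4]=[CH2:1]`

Look at what sits on the reacting atoms. C8 carries two methyl groups and is doubly bonded to the positively charged O7. C5 is a methylene group on the other side of that oxygen, and it is bonded to C9, which carries the trifluoromethyl group and one hydrogen. C9 is also bonded to C4, and C4 is doubly bonded to C1, a methylene end. The step runs `C[C:8](C)=[O+:7][CH2:5][C@H:9](C(F)(F)F)[CH:4]=[CH2:1]>>C[C:8](C)([CH2:1]/[CH:4]=[CH:9]\C(F)(F)F)[O+:7]=[CH2:5]`. The step drawn here, read from left to right, is a gas-phase 2-oxonia-Cope rearrangement of an isolated homoallyl oxocarbenium ion.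

What has to change? C8-C1 forms and C5-C9 breaks. O7-C5 and C9-C4 each rise to a double bond, while C8-O7 and C4-C1 each drop to a single bond. At the saddle point the reacting atoms form a ring of six atoms, in a boat shape. So how high is that saddle point? And when you quote its barrier, which of several correct numbers are you quoting?

What follows is electronic energy at ωB97M-V/def2-TZVP on geometries from B3LYP-D3(BJ)/def2-SVP in the gas phase wherever nothing else is named, with each barrier counted from the reactant at its lowest located minimum. Your starting number is a barrier in electronic energy above the reactant at its lowest located minimum at ωB97M-V/def2-TZVP//B3LYP-D3(BJ)/def2-SVP in the gas phase that comes to 30.9 kcal/mol. Beside it stands a barrier in electronic energy with zero-point energy above the reactant at its lowest located minimum at ωB97M-V/def2-TZVP//B3LYP-D3(BJ)/def2-SVP in the gas phase that comes to 31.6 kcal/mol. The next kind of energy brings a barrier in enthalpy above the reactant at its lowest located minimum at ωB97M-V/def2-TZVP//B3LYP-D3(BJ)/def2-SVP in the gas phase that comes to 30.4 kcal/mol.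

What is the free energy of activation? It is the gap in Gibbs free energy between the saddle point and the reactant, the quantity that enters a rate constant. Here you have a barrier in free energy (harmonic, 1 atm) above the reactant at its lowest located minimum at ωB97M-V/def2-TZVP//B3LYP-D3(BJ)/def2-SVP in the gas phase that comes to 33.8 kcal/mol. And at the level that made the geometries? There, going from electronic energy to free energy (harmonic, 1 atm) at B3LYP-D3(BJ)/def2-SVP in the gas phase raises the barrier, counted from the reactant at its lowest located minimum, by 2.9 kcal/mol. What about the low modes? The calculation has a barrier in free energy (low modes after Grimme, 1 atm) above the reactant at its lowest located minimum at ωB97M-V/def2-TZVP//B3LYP-D3(BJ)/def2-SVP in the gas phase that comes to 33.2 kcal/mol. And the standard state? For the harmonic treatment you find a barrier in free energy (harmonic, 1 M) above the reactant at its lowest located minimum at ωB97M-V/def2-TZVP//B3LYP-D3(BJ)/def2-SVP in the gas phase that comes to 33.8 kcal/mol. With the low modes treated after Grimme, you find a barrier in free energy (low modes after Grimme, 1 M) above the reactant at its lowest located minimum at ωB97M-V/def2-TZVP//B3LYP-D3(BJ)/def2-SVP in the gas phase that comes to 33.2 kcal/mol.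

Now hold the structures still and vary the level of theory. What do you get? With the saddle point and the minima on both sides kept as optimised at B3LYP-D3(BJ)/def2-SVP, the barrier in electronic energy above the reactant at its lowest located minimum in the gas phase comes to 29.4 kcal/mol at B3LYP-D3(BJ)/def2-SVP, 29.7 kcal/mol at B3LYP/6-31G(d), 30.2 kcal/mol at M06-2X/def2-TZVP, 27.2 kcal/mol at PBE0-D3(BJ)/def2-TZVP and 30.9 kcal/mol at ωB97M-V/def2-TZVP. Take each one against the level of the geometries. Set against B3LYP-D3(BJ)/def2-SVP, B3LYP/6-31G(d)//B3LYP-D3(BJ)/def2-SVP moves the barrier, counted from the reactant at its lowest located minimum, by 0.3 kcal/mol, which counts as about the same, both in electronic energy in the gas phase. Then, set against B3LYP-D3(BJ)/def2-SVP, M06-2X/def2-TZVP//B3LYP-D3(BJ)/def2-SVP moves the barrier, counted from the reactant at its lowest located minimum, by 0.8 kcal/mol, which counts as about the same, both in electronic energy in the gas phase. Then, set against B3LYP-D3(BJ)/def2-SVP, PBE0-D3(BJ)/def2-TZVP//B3LYP-D3(BJ)/def2-SVP lowers the barrier, counted from the reactant at its lowest located minimum, by 2.2 kcal/mol, both in electronic energy in the gas phase.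

Where does the step lead? The path ends with a reaction energy of 13.0 kcal/mol in electronic energy between the minima at the two ends of the path at B3LYP-D3(BJ)/def2-SVP in the gas phase. The calculation also has a reaction energy of 12.9 kcal/mol in electronic energy between the minima at the two ends of the path at ωB97M-V/def2-TZVP//B3LYP-D3(BJ)/def2-SVP in the gas phase.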